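Notes to self on the cycloaddition of `[CH2:8]=[C:7]1CC[C:9]1=[CH2:5]` with `[CH2:4]=[CH:1]C(N)=O`. Read the drawing before anything else. C5 and C8 are the two methylene ends of the diene; they hang on C9 and C7, which are neighbours in a four-membered ring. On the alkene, C1 bears the primary amide group and C4 is a plain methylene end. C8-C4 forms and C5-C1 forms, C7-C9 rises to a double bond, C7-C8, C5-C9 and C1-C4 drop to single bonds, and the product is `NC(=O)[C@@H]1CCC2=C(CC2)C1`. The reacting atoms make a ring of six atoms at the transition state, labelled exo, with the amide carbonyl group s-cis to the reacting C1-C4 double bond.

What would one expect without numbers? The forecaster reasoned that the small ring locks the diene in the shape needed for closure, so that the diene should pay no conformational price. It thought the amide should speed the reaction by lowering the empty orbital of the alkene. The barrier was expected to lie somewhat below that of an unactivated pair. For the reaction energy, the forecaster reasoned from two pi bonds turning into two sigma bonds, and it expected the double bond left inside the four-membered ring to take back some of the release.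

Convention for what comes next: energies are given in electronic energy at ωB97M-V/def2-TZVP//B3LYP-D3(BJ)/def2-SVP in the gas phase, unless something else is named, and a barrier is counted from the separated molecules. For the climb the calculation finds a barrier in electronic energy above the separated molecules at ωB97M-V/def2-TZVP//B3LYP-D3(BJ)/def2-SVP in the gas phase that comes to 17.7 kcal/mol. The blind forecast of 19.0 kcal/mol for the barrier in electronic energy above the separated molecules at ωB97M-V/def2-TZVP//B3LYP-D3(BJ)/def2-SVP in the gas phase came out 1.3 kcal/mol too high, which counts as a hit. On the energy of the whole step: the blind forecast of -38.0 kcal/mol for the reaction energy in electronic energy between the separate, relaxed molecules of the two sides at ωB97M-V/def2-TZVP//B3LYP-D3(BJ)/def2-SVP in the gas phase came out 6.9 kcal/mol too high.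

Now the kinds of energy, same saddle point. Adding zero-point energy, going from electronic energy to electronic energy with zero-point energy at B3LYP-D3(BJ)/def2-SVP in the gas phase raises the barrier, counted from the separated molecules, by 2.0 kcal/mol. For the enthalpy, going from electronic energy to enthalpy at B3LYP-D3(BJ)/def2-SVP in the gas phase raises the barrier, counted from the separated molecules, by 1.2 kcal/mol. The free energy of activation is the free energy of the saddle point minus that of the starting molecules, thermal and entropy terms included, at a stated standard state. Here it appears as a barrier in free energy (harmonic, 1 atm) above the separated molecules at ωB97M-V/def2-TZVP//B3LYP-D3(BJ)/def2-SVP in the gas phase that comes to 32.6 kcal/mol. With the other treatment of low modes the computed value is a barrier in free energy (low modes after Grimme, 1 atm) above the separated molecules at ωB97M-V/def2-TZVP//B3LYP-D3(BJ)/def2-SVP in the gas phase that comes to 32.9 kcal/mol. Changing the standard state leaves a barrier in free energy (harmonic, 1 M) above the separated molecules at ωB97M-V/def2-TZVP//B3LYP-D3(BJ)/def2-SVP in the gas phase that comes to 30.7 kcal/mol.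

Next, other levels on the same geometries: with the saddle point and the minima on both sides kept as optimised at B3LYP-D3(BJ)/def2-SVP, the barrier in electronic energy above the separated molecules in the gas phase comes to 10.9 kcal/mol at B3LYP-D3(BJ)/def2-SVP, 14.4 kcal/mol at B3LYP-D3(BJ)/def2-TZVP, 8.5 kcal/mol at PBE0-D3(BJ)/def2-SVP, 16.8 kcal/mol at ωB97X-D/6-311+G(d,p) and 17.7 kcal/mol at ωB97M-V/def2-TZVP. Solvent models come at the end. For acetonitrile, going from the gas phase to the SMD (solvation model based on density) continuum model of acetonitrile at B3LYP-D3(BJ)/def2-SVP, in electronic energy, raises the barrier, counted from the separated molecules, by 1.2 kcal/mol. For toluene, going from the gas phase to the SMD (solvation model based on density) continuum model of toluene at B3LYP-D3(BJ)/def2-SVP, in electronic energy, moves the barrier, counted from the separated molecules, by 0.6 kcal/mol, which counts as about the same.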